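Notes to self on this ring fragmentation. What sits on the reacting atoms, straight from the drawing: `CN(C)C(=O)C[CH2:8][c:9]1[n:5][o:4][c:7](=O)[o:1]1>>CN(C)C(=O)C[CH2:8][N:5]=[C:9]=[O:1].O=[C:7]=[O:4]`. The bracket numbers are the labels I use below.

Left side: a five-membered ring of C9, N5, O4, C7 and O1. C9 carries the side chain through C8, a methylene end. The neighbouring methylene carries the dimethylamide group, and that group has no labelled atoms and looks the same on both sides of the arrow. N5 sits between C9 and O4, so the ring holds a nitrogen-oxygen bond. C7 sits between the two ring oxygens, O4 and O1, and carries a carbonyl oxygen outside the ring.

Right side: C8 is bonded to N5, and N5, C9 and O1 form the chain of double bonds of an isocyanate. C7 has left with O4 and its carbonyl oxygen as carbon dioxide.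

Now the bookkeeping. C8-N5 forms and C8-C9 breaks: C8 changes partner between two atoms that stay bonded to each other, C9 and N5. N5-O4 breaks and C7-O1 breaks, which cuts the ring in two places. C9-O1 rises to a double bond, and O4-C7 gains double-bond character.

How high does this step stand?

No structure was relaxed in a solvent: each number there rests on single points at the gas-phase geometries and is set against the gas phase; energies are electronic, at B3LYP-D3(BJ)/def2-SVP, the barrier counted from the minimum at the reactant end of the path; 0.5 kcal/mol or less counts as about the same. For this fragmentation, the calculation gives a barrier of 38.6 kcal/mol in the gas phase. Acetonitrile raises the barrier by 1.3 kcal/mol in the conductor-like model and raises it by 1.4 kcal/mol in SMD. N5 starts with C9 and O4 as neighbours and ends with C8 and C9. Toluene raises the barrier by 0.7 kcal/mol in the conductor-like model and raises it by 0.7 kcal/mol in SMD. In the conductor-like model the barrier comes out 0.6 kcal/mol higher in acetonitrile than in toluene. O1 starts bonded to C9 and C7 and ends bonded to C9 alone. By charge is meant the IAO charge. The labelled atoms are C8 and the ring atoms C9, N5, O4, C7 and O1 as drawn; at them C8-N5 forms, C8-C9, N5-O4 and C7-O1 break, C9-O1 rises to a double bond and O4-C7 gains double-bond character. The labelled atoms bear 0.35 e more charge, whatever its sign, at the transition state than at the reactant end of the path. In every 100 steps computed alike whose labelled atoms bear over 0.10 e more charge, signs aside, at the transition state, acetonitrile in the conductor-like model lowers the barrier in 64, raises it in 15 and leaves it about the same in 21: this step belongs to the 15 with the higher barrier; in SMD acetonitrile raises this step's barrier.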